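On seeing `COC(=O)C[N+:6](=[CH2:4])[O-:2].FC(F)(F)[CH:3]=[CH2:9]>>COC(=O)C[N:6]1[CH2:4][C@H:3](C(F)(F)F)[CH2:9][O:2]1`, the forecaster reasoned that the trifluoromethyl group would make the alkene electron poor.

The step drawn here, read from left to right, is a 1,3-dipolar cycloaddition of a nitrone to an alkene.

Partner A is `[CH2:4]=[N+:6]([O-:2])CC(=O)OC`, which bears O2, C4 and N6, and partner B is `[CH2:9]=[CH:3]C(F)(F)F`, which bears C3 and C9. Reading the drawing, C4 is the carbon of the carbon-nitrogen double bond, and O2 is the oxygen on the same nitrogen. N6 also carries a short chain that ends in the ester group. C3 carries the trifluoromethyl group, and C9 is the methylene end of the alkene. Two bonds form, C4-C3 and O2-C9, and a five-membered ring closes through N6. C4-N6 drops to a single bond, and C3-C9 drops to a single bond.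

The forecaster reasoned that the main interaction would be the filled orbital of partner A donating into the empty orbital of partner B. It reasoned that the empty orbital would be largest on C9, and it expected the filled orbital to be largest on O2. The forecaster concluded that O2-C9 should run ahead of C4-C3 at the transition state. The forecaster thought that C3 should be the less reactive end because of its trifluoromethyl group. From this it expected a shorter distance for O2-C9 than for C4-C3. It judged that a transition state with those distances would be early.

For the barrier, the forecaster reasoned that the trifluoromethyl group should lower the empty orbital and ease the addition. It argued that the limited polarity of partner A should hold the barrier up. The forecaster expected a weakly bound complex of the two partners, and it reasoned its way from there to one figure for the barrier.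

Now for what the calculation gives. What follows is free energy (low modes after Grimme, 1 M) at ωB97M-V/def2-TZVP on geometries from B3LYP-D3(BJ)/def2-SVP in the gas phase, with each barrier counted from the complex of the two partners, wherever nothing else is named. Getting over the saddle point costs a 14.9 kcal/mol barrier at ωB97M-V/def2-TZVP//B3LYP-D3(BJ)/def2-SVP in the gas phase, in free energy (low modes after Grimme, 1 M), above the complex of the two partners. The blind forecast of 20.5 kcal/mol for the barrier in free energy (low modes after Grimme, 1 M) above the complex of the two partners at ωB97M-V/def2-TZVP//B3LYP-D3(BJ)/def2-SVP in the gas phase lies 5.6 kcal/mol over the calculated value. Once the ring has closed, the step as a whole comes to a reaction energy of -28.0 kcal/mol at ωB97M-V/def2-TZVP//B3LYP-D3(BJ)/def2-SVP in the gas phase, in free energy (low modes after Grimme, 1 M), between the minima at the two ends of the path.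

What each molecule pays to reach its shape at the saddle point comes next. The electronic distortion energy of partner A at B3LYP-D3(BJ)/def2-SVP in the gas phase, 12.9 kcal/mol, is larger than that of partner B, 9.3 kcal/mol. Once distorted, the two partners meet with an electronic interaction energy of -21.2 kcal/mol between the two distorted partners at the transition state at B3LYP-D3(BJ)/def2-SVP in the gas phase.

Next come the two new bonds, one at a time. The optimised transition state has a C4-C3 distance of 2.23 Å at the transition state. The forecast of 2.30 Å for C4-C3 is 0.07 Å longer than the calculated value and counts as a hit. The finished ring has a C4-C3 distance of 1.56 Å at the product end of the path. Across the other end of the ring, the transition state has an O2-C9 distance of 2.06 Å at the transition state. The forecast of 2.10 Å for O2-C9 is 0.04 Å longer than the calculated value and counts as a hit. In the finished ring that contact comes to an O2-C9 distance of 1.43 Å at the product end of the path.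

By bond order is meant the Wiberg bond order in the IAO basis, by charge the IAO charge, at B3LYP-D3(BJ)/def2-SVP. On charge, partner A has given up 0.07 e of charge at the transition state, and partner B has taken up 0.07 e of charge at the transition state. Among the bonds already present in the partners stand a C4-N6 bond order of 1.40 at the transition state, a C3-C9 bond order of 1.51 and an N6-O2 bond order of 1.21. The two new bonds show a C4-C3 bond order of 0.35 and an O2-C9 bond order of 0.38. O2-C9 and C4-C3 are about equally far along at the transition state, with a synchronicity of 0.97 at the transition state. Along the path the bonds change in one stage, and along the path O2-C9 and C4-C3 change together.

How far along is the step at its saddle point? C4-C3 has made 35% of its change in bond order at the transition state, and O2-C9 has made 38% of its change in bond order. On average the two forming bonds stand at 37% of their change in bond order. The blind forecast that the transition state would be early holds: this is an early transition state.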